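`OC1(O)O[CH:5](O)[CH:2]1[OH:6]`

What happens in this step, and how high is its barrier?

The bonds change in a ring of four atoms at the saddle point: C5, C2, O6 and H6, taken in that order round the ring. The reaction as drawn is `OC1(O)O[CH:5](O)[CH:2]1[OH:6]>>OC(O)(O[CH2:5]O)[CH:2]=[O:6]`. In this step, as in every member of its class, a carbon-hydrogen bond forms, a carbon-carbon bond breaks, a hydrogen-oxygen bond breaks and a carbon-oxygen single bond becomes a double bond; the members are steps that start from one molecule, all from two public data sets and recomputed here. Membership goes by the changing bonds and by which of them share an atom, not by what else the molecule bears; the largest member has 10 non-hydrogen atoms.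

The reactant is a single molecule whose own ring holds one oxygen and three carbons. C5 and C2 are neighbours in that ring. C5 bears one hydrogen and a hydroxyl group, and its other ring neighbour is the ring oxygen. C2 bears one hydrogen and the hydroxyl group O6-H6, and its other ring neighbour is the unlabelled carbon, which carries two hydroxyl groups and is also joined to the ring oxygen. C5-C2 breaks, which opens the ring of the reactant. O6-H6 breaks and C5-H6 forms. C2-O6 rises to a double bond. The product is an open chain: C2 is an aldehyde carbon, and C5 bears two hydrogens, a hydroxyl group and the former ring oxygen, now a bridge to the carbon with two hydroxyl groups.

One level throughout, B3LYP-D3(BJ)/def2-SVP, gas phase, geometries and harmonic frequencies included; in this class one molecule passes through the saddle point; each barrier is taken from the minimum at the reactant end of the path. Zero-point energy is what a molecule's vibrations keep at absolute zero; a barrier takes in its change from starting point to saddle point. In electronic energy the barrier is 77.2 kcal/mol, with zero-point energy 73.4 kcal/mol: this step's correction comes to -3.8 kcal/mol. 191 of this class's steps give a median correction of -4.9 kcal/mol; their middle four fifths span -5.7 kcal/mol to -3.9 kcal/mol; the step told here lies over that range. For a further step of the class: its electronic barrier less 4.9 kcal/mol, margin 1.0 kcal/mol: enough in at least four of five counted steps. 77.2 kcal/mol less 4.9 kcal/mol leaves 72.3 kcal/mol; computed: 73.4 kcal/mol; the gap, 1.1 kcal/mol, lies outside the margin.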